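`CC(=O)/[CH:5]=[N+:1](\C)[CH2-:3].C/[CH:2]=[CH:4]\C(F)(F)F`

In both reactions the same dipole, `CC(=O)/[CH:5]=[N+:1](\C)[CH2-:3]`, with an acetyl group on C5 and a methyl group on N1, meets an alkene that carries a methyl group on C2. In both, C5-C2 forms, C3-C4 forms, and C2-C4 and C5-N1 each drop to a single bond. Two bonds form, and the product, here `CC(=O)[C@H:5]1[C@H:2](C)[C@H:4](C(F)(F)F)[CH2:3][N:1]1C`, holds a five-membered ring.

One group differs, and it stands on C4. The trifluoromethyl member starts from the alkene `C/[CH:2]=[CH:4]\C(F)(F)F`, the trifluoromethoxy member from `C/[CH:2]=[CH:4]\OC(F)(F)F`. In the second, an oxygen atom stands between C4 and the fluorinated carbon. C4 is one of the atoms that takes a new bond, and the change therefore sits directly on a reacting atom. What does it do to the barrier? What does it do to the two new bonds? And where does the charge at the transition state respond?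

The barrier comes first. For what follows, the level is ωB97M-V/def2-TZVP//B3LYP-D3(BJ)/def2-SVP in the gas phase, the energies are given in electronic energy and a barrier is counted from the separated molecules, unless something else is named. As computed, from the trifluoromethyl member to the trifluoromethoxy member the barrier in electronic energy above the separated molecules at ωB97M-V/def2-TZVP//B3LYP-D3(BJ)/def2-SVP in the gas phase goes up by 4.8 kcal/mol, from 0.7 kcal/mol to 5.5 kcal/mol.

What do the two transition states look like? For this comparison, by bond order is meant the Wiberg bond order in the IAO basis, by charge the IAO charge, at B3LYP-D3(BJ)/def2-SVP. How far along the path do they lie? In the calculation, the transition state is early in both members.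

The group stands on C4. The bond to ask about next is therefore C3-C4, set against C5-C2. For the trifluoromethyl member, C3-C4 and C5-C2 are about equally far along at the transition state of the trifluoromethyl member.

How evenly do the two bonds change in each member? The trifluoromethyl member shows a synchronicity of 0.91 at the transition state of the trifluoromethyl member, and the trifluoromethoxy member shows a synchronicity of 0.86 at the transition state of the trifluoromethoxy member.

What of the overall progress of the bonds and the two ends of the dipole? The two members are about the same in the mean share of their change in bond order that the two forming bonds have made, the charge on C5 and the charge on C3, all at the transition state.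

Where does the step end once the ring has closed? The calculation finds that the reaction energy in electronic energy between the separate, relaxed molecules of the two sides at ωB97M-V/def2-TZVP//B3LYP-D3(BJ)/def2-SVP in the gas phase for the trifluoromethoxy member, -61.3 kcal/mol, is higher than that for the trifluoromethyl member, -63.0 kcal/mol.

That leaves the two alkene carbons. On C4, the atom that carries the varied group, the optimised structures show that the charge on C4 at the transition state of the trifluoromethyl member, -0.25 e, is more negative than that at the transition state of the trifluoromethoxy member, 0.00 e. On the carbon with the methyl group, the charge on C2 at the transition state of the trifluoromethyl member, -0.12 e, is more positive than that at the transition state of the trifluoromethoxy member, -0.16 e.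

Does the charge on C2 at the transition state go along with the barrier in this pair?

In this pair the lower barrier in electronic energy above the separated molecules at ωB97M-V/def2-TZVP//B3LYP-D3(BJ)/def2-SVP in the gas phase goes with the less negative charge on C2 at the transition state.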